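Begin with what the forecaster had in front of it: the drawn structures, the bonds that change, the level and the medium, and not one number from the calculation. On the page the step is `COC[N:2]=[N+:4]=[N-:1].COC(OC)[C:7]#[CH:3]>>COC[n:2]1[n:4][n:1][c:7](C(OC)OC)[cH:3]1`. The step drawn here, read from left to right, is a 1,3-dipolar cycloaddition of an azide to an alkyne. Partner A is `COC[N:2]=[N+:4]=[N-:1]`, which bears N1, N2 and N4, and partner B is `[CH:3]#[C:7]C(OC)OC`, which bears C3 and C7.

Read the drawing as you would read any scheme on a whiteboard. The azide chain runs N2, N4, N1, with the methoxymethyl group on N2. The alkyne has C3 at its end, carrying the hydrogen, and C7 carrying the acetal. Two new bonds must form, N2-C3 and N1-C7. The product is a five-membered triazole ring, and every atom of both molecules ends up in it. The methoxymethyl group stays on N2 and the acetal stays on C7.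

The forecaster judged both substituents to be mild. It reasoned that the methoxymethyl group on N2 would leave an ordinary alkyl azide. It expected weak activation from either side. The forecaster thought the azide would have to bend and both partners would have to distort. The step should therefore be slow, and the forecaster guessed its barrier on those lines. The forecaster reasoned that N1 would be poorly matched to the substituted carbon C7 and would meet the acetal there. It expected N1-C7 to stay longer at the transition state than N2-C3. The forecaster concluded from its lengths and those of the product bonds that the transition state would be central.

Now to the calculation, and to the height of the climb. The level is ωB97X-D/def2-TZVP//B3LYP-D3(BJ)/def2-SVP in the gas phase, the energies are given in electronic energy and a barrier is counted from the separated molecules, unless something else is named. The first figure is a 12.7 kcal/mol barrier at B3LYP-D3(BJ)/def2-SVP in the gas phase, in electronic energy, above the separated molecules. The figure on which the comparison rests is a 20.5 kcal/mol barrier at ωB97X-D/def2-TZVP//B3LYP-D3(BJ)/def2-SVP in the gas phase, in electronic energy, above the separated molecules. The blind forecast of 25.0 kcal/mol for the barrier in electronic energy above the separated molecules at ωB97X-D/def2-TZVP//B3LYP-D3(BJ)/def2-SVP in the gas phase turned out 4.5 kcal/mol too high.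

What does each partner pay to reach the top? The electronic distortion energy of partner A at B3LYP-D3(BJ)/def2-SVP in the gas phase, 18.0 kcal/mol, is larger than that of partner B, 7.4 kcal/mol. Against that cost stands an electronic interaction energy of -12.8 kcal/mol between the two distorted partners at the transition state at B3LYP-D3(BJ)/def2-SVP in the gas phase. The step as a whole comes out at a reaction energy of -75.8 kcal/mol at ωB97X-D/def2-TZVP//B3LYP-D3(BJ)/def2-SVP in the gas phase, in electronic energy, between the separate, relaxed molecules of the two sides.

Next, how long are the two new bonds at the top of the climb? The optimised structure has N2-C3 at 2.17 Å at the transition state. The forecast of 2.20 Å for N2-C3 turned out 0.03 Å too long, which counts as a hit. For the second new bond the same structure has N1-C7 at 2.19 Å. The forecast of 2.28 Å for N1-C7 turned out 0.09 Å too long, which counts as a hit. In the product the calculation has N2-C3 at 1.36 Å at the product end of the path and N1-C7 at 1.37 Å.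

Lengths are one measure of progress, and the electrons give another. By bond order is meant the Wiberg bond order in the IAO basis, by charge the IAO charge, at B3LYP-D3(BJ)/def2-SVP. The new bonds stand at N2-C3 with a bond order of 0.29 at the transition state and N1-C7 with a bond order of 0.29. The azide and the alkyne still show N4-N1 with a bond order of 2.15 and C3-C7 with a bond order of 2.55.

The charges can be read atom by atom, each one beside its starting value. At the substituted azide nitrogen the calculation has -0.32 e on N2 at the reactant end of the path and -0.22 e on N2 at the transition state. At the azide end it has -0.19 e on N1 at the reactant end of the path and -0.15 e on N1 at the transition state. The alkyne end with the hydrogen has -0.21 e on C3 at the reactant end of the path and -0.19 e on C3 at the transition state. The carbon with the acetal has -0.04 e on C7 at the reactant end of the path and -0.06 e on C7 at the transition state.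

How does the path run, and how far have the bonds come at its top? Along the path the bonds change in one stage, and along the path N2-C3 and N1-C7 change together. At the transition state, N2-C3 and N1-C7 are about equally far along. N2-C3 has made 23% of its change in bond order at the transition state, and N1-C7 has made 21% of its change in bond order. The two forming bonds have made 22% of their change in bond order on average. The blind forecast that the transition state would be central does not hold: the transition state is early.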